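Before any energy, what does the drawing itself settle? The 2-chlorophenyl member is `Clc1ccccc1[C:8]#[N+:5][O-:3].C[C:7]#[C:2]Br>>C[c:7]1[o:3][n:5][c:8](-c2ccccc2Cl)[c:2]1Br`, and the trimethylsilyl member is `C[Si](C)(C)[C:8]#[N+:5][O-:3].C[C:7]#[C:2]Br>>C[Si](C)(C)[c:8]1[n:5][o:3][c:7](C)[c:2]1Br`. In both, the alkyne `C[C:7]#[C:2]Br` carries a bromine on C2 and a methyl group on C7. In both, the bonds that form are C8-C2 and O3-C7, and a ring of five atoms closes. The one group that differs stands directly on C8, an atom that gains a bond. C8 meets C2, the carbon with the bromine on it.

What can be expected from those structures alone? The forecaster reasoned that the aryl ring would stabilise the linear dipole by conjugation. It reasoned that bending toward the transition state would then cost the aryl member extra. The forecaster expected the ring to draw density from the carbon end and to leave a weaker donor toward the alkyne. The forecaster argued that the silyl group would offer no such conjugation and that silicon should raise the energy of the orbital on carbon. It thought that silicon would also ease the bending at C8. The forecaster concluded that the trimethylsilyl member would have the lower barrier and guessed the size of the gap.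

Unless something else is named, barriers are counted from the separated molecules and given in electronic energy, in the gas phase, at ωB97M-V/def2-TZVP//B3LYP-D3(BJ)/def2-SVP. On the order of the two members, the blind forecast that the trimethylsilyl member would have the lower barrier does not hold: the barrier in electronic energy above the separated molecules at ωB97M-V/def2-TZVP//B3LYP-D3(BJ)/def2-SVP in the gas phase for the 2-chlorophenyl member, 15.0 kcal/mol, is lower than that for the trimethylsilyl member, 20.3 kcal/mol. As for the size of the gap, the blind forecast of 2.0 kcal/mol for the gap by which the trimethylsilyl member would lie below the other, both barriers taken in electronic energy above the separated molecules at ωB97M-V/def2-TZVP//B3LYP-D3(BJ)/def2-SVP in the gas phase, came out 7.3 kcal/mol too large. How far apart, then, do the two members stand? The barrier in electronic energy above the separated molecules at ωB97M-V/def2-TZVP//B3LYP-D3(BJ)/def2-SVP in the gas phase of the 2-chlorophenyl member lies 5.3 kcal/mol below that of the trimethylsilyl member.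

What has to be known next is the state of the reacting atoms at each transition state. Bond orders are Wiberg bond orders in the IAO basis and charges are IAO charges, at B3LYP-D3(BJ)/def2-SVP. Has either member come far along its path by that point? The transition state is early in both members.

The change sits on C8, and the bond that C8 makes is C8-C2, so that bond is the one to ask about, with O3-C7 beside it. How do these two forming bonds stand against each other in the aryl case? At the transition state of the 2-chlorophenyl member, C8-C2 and O3-C7 are about equally far along. What charge does C8 itself carry there, in each member? The charge on C8 at the transition state of the trimethylsilyl member, -0.24 e, is more negative than that at the transition state of the 2-chlorophenyl member, 0.04 e. Do the other reacting atoms and the progress of the bonds tell the members apart as well? The two members are about the same in the mean share of their change in bond order that the two forming bonds have made, the charge on O3, the charge on C2, the charge on C7 and the synchronicity, all at the transition state.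

Where does the step end, once the ring is closed? The reaction energy in electronic energy between the separate, relaxed molecules of the two sides at ωB97M-V/def2-TZVP//B3LYP-D3(BJ)/def2-SVP in the gas phase for the trimethylsilyl member, -74.2 kcal/mol, is higher than that for the 2-chlorophenyl member, -87.2 kcal/mol.

One check remains: what do the barriers look like at the level that supplied the geometries? The barrier in electronic energy above the separated molecules at B3LYP-D3(BJ)/def2-SVP in the gas phase for the trimethylsilyl member, 15.4 kcal/mol, is higher than that for the 2-chlorophenyl member, 11.2 kcal/mol.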